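`[Pd+:1]([c:6]1c(-c2cnccc2)n(cn1)-c1ccc(cc1)S(=O)(=O)C)(<-[P:3](C(C)C)(C(C)C)C(C)C)<-[OH:5][B-:2](O)(O)[c:4]1ccc(cc1)F`

Start with the aryl groups: an imidazolyl ring sits on palladium through C6, and a fluorophenyl ring sits on boron through C4. Here is the step. `[Pd+:1]([c:6]1c(-c2cnccc2)n(cn1)-c1ccc(cc1)S(=O)(=O)C)(<-[P:3](C(C)C)(C(C)C)C(C)C)<-[OH:5][B-:2](O)(O)[c:4]1ccc(cc1)F>>[Pd:1](<-[OH:5][B:2](O)O)([c:4]1ccc(F)cc1)([c:6]1ncn(-c2ccc(S(=O)(=O)C)cc2)c1-c1cnccc1)<-[P:3](C(C)C)(C(C)C)C(C)C` Both energies and geometries were produced by OrbMol v2 (a neural network potential). What sits on each centre? Pd1 carries a positive charge and holds C6, P3 and the hydroxyl oxygen O5. The phosphine is triisopropylphosphine, bound through P3. B2 carries a negative charge, its hydroxyl oxygens and C4, and O5 links it to Pd1. The drawing leaves it out, but C4 bridges B2 and Pd1 from the start. The imidazolyl ring also bears a pyridyl group and a methylsulfonylphenyl group. What happens here? What happens here is an aryl transfer from boron to palladium (a transmetalation). C4 leaves B2 for Pd1. Only this step of the coupling was computed, starting from the bound boronate.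

The forecaster, seeing only the drawing, took Pd1 for a strongly electrophilic cationic centre, made keener still by the electron-poor sulfonylaryl group. C4 seemed already to lean toward the open site opposite P3, and the anionic boron seemed to leave its bond to C4 long and polarised, with fluorine only slightly dulling the carbon. The forecaster therefore expected a modest barrier, raised somewhat because C4 had to end opposite a strongly donating phosphine and beside the crowded azolyl group. The top of the barrier was pictured as a ring of Pd1, O5, B2 and C4, fairly early to middling, with boron gradually flattening toward its neutral trigonal form. The product was judged clearly downhill, as the charge separation was gone and a strong bond from metal to aryl had formed, with the gain limited by weak oxygen donation and aryl crowding.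

What did the calculation find? Values are gas-phase electronic energy, measured from the starting form. The step climbs over an 11.4 kcal/mol barrier. One starting conformer stands behind the barrier. For the barrier the guess stood at 10.0 kcal/mol, 1.4 kcal/mol too low. Counted from the start, the final form is 7.9 kcal/mol lower, and this step carries a barrier of 19.3 kcal/mol for the way back. The guess of -13.0 kcal/mol for the end minus the start came out 5.1 kcal/mol too low. The potential approximates ωB97M-V in def2-TZVPD. Now follow the carbon. Pd1-C4 goes from 2.35 Å through 2.14 Å at the top of the barrier to 2.04 Å. For the forming bond at the saddle point the guess came to 2.20 Å, 0.06 Å too long. C4-B2 moves from 1.65 Å in the starting form to 2.01 Å at the top of the barrier. For the breaking bond at the transition state the guess was 1.92 Å, 0.09 Å too short. What does boron do meanwhile? In the starting form B2-O5 is 1.57 Å, at the top of the barrier 1.49 Å, in the final form 1.40 Å. The total of the angles between the oxygens at B2 reads 343° at the top of the barrier, against 328° in the starting form and 360° in the final form. And the other atoms on palladium? Around Pd1, C4 faces P3 and O5 faces C6 at the top of the barrier. Pd1-P3 passes from 2.25 Å through 2.32 Å at the top of the barrier to 2.39 Å. Pd1-O5 runs from 2.12 Å in the starting form to 2.15 Å at the top of the barrier. Pd1-C6 goes from 1.96 Å through 1.97 Å at the top of the barrier to 1.96 Å.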